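Look at the drawing with me: `[CH:5]#[N+:4][CH2-:6].C[C:3](C)=[CH:7]C(F)(F)F>>C[C:3]1(C)[CH:5]=[N:4][CH2:6][C@@H:7]1C(F)(F)F`. What sits on the reacting atoms? C3 carries two methyl groups, C7 carries a trifluoromethyl group and one hydrogen, and the three-atom partner `[CH:5]#[N+:4][CH2-:6]` has only hydrogens on C5 and C6. Two bonds form, C5-C3 and C6-C7, while C3-C7 drops to a single bond and C5-N4 drops from a triple to a double bond. The drawn product has a five-membered ring.

Now change one thing. Replace the trifluoromethyl group by a tert-butyl group, and the alkene becomes `C[C:3](C)=[CH:7]C(C)(C)C`. The change stands directly on C7, an atom that takes on a new bond, and C3 is its neighbour.

What would you expect from the structures alone? The forecaster reasoned that the three-atom partner would react best with an alkene whose empty orbital is pulled down. It expected the trifluoromethyl group to pull that orbital down. It expected the tert-butyl group to do the opposite. The forecaster thought that the methyls of the tert-butyl group would sit closer to the incoming partner than the fluorines. It concluded that the trifluoromethyl member would have the lower barrier, and it guessed a definite size for the gap.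

How high are the barriers, then? The level is ωB97M-V/def2-TZVP//B3LYP-D3(BJ)/def2-SVP in the gas phase, the energies are given in electronic energy and a barrier is counted from the separated molecules, unless something else is named. On the ranking of the two members, the blind forecast that the trifluoromethyl member would have the lower barrier holds: the barrier in electronic energy above the separated molecules at ωB97M-V/def2-TZVP//B3LYP-D3(BJ)/def2-SVP in the gas phase for the trifluoromethyl member, 5.8 kcal/mol, is lower than that for the tert-butyl member, 11.9 kcal/mol. The blind forecast of 5.0 kcal/mol for the gap by which the trifluoromethyl member would lie below the other, both barriers taken in electronic energy above the separated molecules at ωB97M-V/def2-TZVP//B3LYP-D3(BJ)/def2-SVP in the gas phase, came out 1.1 kcal/mol too small, which counts as a hit. Read across the pair, the barrier in electronic energy above the separated molecules at ωB97M-V/def2-TZVP//B3LYP-D3(BJ)/def2-SVP in the gas phase of the tert-butyl member lies 6.1 kcal/mol above that of the trifluoromethyl member.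

What do you find at the two transition states? Take C6-C7 to start with, the bond that forms at the carbon carrying the changed group. C6-C7 at the transition state of the tert-butyl member, 2.52 Å, is shorter than that bond at the transition state of the trifluoromethyl member, 2.56 Å. Then turn to the neighbouring carbon and to C5-C3. The bond orders are of Wiberg's kind, in the IAO basis, at B3LYP-D3(BJ)/def2-SVP. Across the pair, the two members are about the same in the C5-C3 distance, the share of its change in bond order that C5-C3 has made and the share of its change in bond order that C6-C7 has made, all at the transition state.

And within each member? In the trifluoromethyl member, C5-C3 at the transition state of the trifluoromethyl member, 2.34 Å, is shorter than C6-C7, 2.56 Å. In the tert-butyl member, C5-C3 at the transition state of the tert-butyl member, 2.34 Å, is shorter than C6-C7, 2.52 Å. There, C5-C3 and C6-C7 are about equally far along at the transition state of the tert-butyl member. As for the position on the path, the transition state is early in both members.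

Where does the step end? The reaction energy in electronic energy between the separate, relaxed molecules of the two sides at ωB97M-V/def2-TZVP//B3LYP-D3(BJ)/def2-SVP in the gas phase for the tert-butyl member, -73.7 kcal/mol, is higher than that for the trifluoromethyl member, -76.1 kcal/mol.

And how far does the effect hang on the level? The barrier in electronic energy above the separated molecules at B3LYP-D3(BJ)/def2-SVP in the gas phase for the trifluoromethyl member, 2.6 kcal/mol, is lower than that for the tert-butyl member, 9.1 kcal/mol.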